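Look first at what sits on the reacting atoms. In `C[CH:5]=[N+:1]=[N-:6]`, C5 carries a methyl group and a hydrogen, and N1 joins it to the end nitrogen N6. In `[CH:7]#[C:4]C(C)C`, C4 carries the isopropyl group and C7 carries a hydrogen. Here is the step as drawn: `C[CH:5]=[N+:1]=[N-:6].CC(C)[C:4]#[CH:7]>>CC(C)[C:4]1=[CH:7][C@H:5](C)[N:1]=[N:6]1`. The step drawn here, read from left to right, is a 1,3-dipolar cycloaddition of a diazo compound to an alkyne. Which bonds change? C5-C7 forms and N6-C4 forms. C5-N1 drops to a single bond, and C7-C4 drops to a double bond. The product holds a five-membered ring.

What would you expect from these structures alone? The forecaster reasoned that the methyl group on C5 would help the addition. It thought the isopropyl group would do nothing to activate the alkyne. And how far down should the product lie? The forecaster reasoned that two new sigma bonds would release much energy from a high-energy diazo compound. It argued that a ring with an azo group would temper that gain.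

Now to the calculation. For everything that comes, the level is ωB97M-V/def2-TZVP//B3LYP-D3(BJ)/def2-SVP in the gas phase, the energies are given in electronic energy and a barrier is counted from the separated molecules, unless something else is named. What does the saddle point cost in bare electronic energy? The calculation finds a 14.5 kcal/mol barrier in electronic energy above the separated molecules at ωB97M-V/def2-TZVP//B3LYP-D3(BJ)/def2-SVP in the gas phase. On the height of that climb, the blind forecast of 16.0 kcal/mol for the barrier in electronic energy above the separated molecules at ωB97M-V/def2-TZVP//B3LYP-D3(BJ)/def2-SVP in the gas phase proved 1.5 kcal/mol too high, which counts as a hit.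

That same saddle point can be quoted in other kinds of energy. Zero-point energy is the vibrational energy that a molecule keeps even at absolute zero. Take that term on board and you reach a 15.7 kcal/mol barrier in electronic energy with zero-point energy above the separated molecules at ωB97M-V/def2-TZVP//B3LYP-D3(BJ)/def2-SVP in the gas phase. Enthalpy brings a 15.0 kcal/mol barrier in enthalpy above the separated molecules at ωB97M-V/def2-TZVP//B3LYP-D3(BJ)/def2-SVP in the gas phase. Go on to free energy and you meet a 27.9 kcal/mol barrier in free energy (harmonic, 1 atm) above the separated molecules at ωB97M-V/def2-TZVP//B3LYP-D3(BJ)/def2-SVP in the gas phase. With the low modes handled differently, you get a 28.4 kcal/mol barrier in free energy (low modes after Grimme, 1 atm) above the separated molecules at ωB97M-V/def2-TZVP//B3LYP-D3(BJ)/def2-SVP in the gas phase. And the standard state? That last choice gives a 26.1 kcal/mol barrier in free energy (harmonic, 1 M) above the separated molecules at ωB97M-V/def2-TZVP//B3LYP-D3(BJ)/def2-SVP in the gas phase and a 26.5 kcal/mol barrier in free energy (low modes after Grimme, 1 M) above the separated molecules at ωB97M-V/def2-TZVP//B3LYP-D3(BJ)/def2-SVP in the gas phase.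

Now go back to electronic energy, keep the geometries and change the method. On the geometries optimised at B3LYP-D3(BJ)/def2-SVP, the saddle point's and those of the minima on both sides, the barrier in electronic energy above the separated molecules in the gas phase comes to 11.3 kcal/mol at B3LYP-D3(BJ)/def2-SVP, 9.9 kcal/mol at B3LYP-D3(BJ)/6-31G(d), 12.9 kcal/mol at M06-2X/6-31G(d), 16.6 kcal/mol at ωB97X-D/def2-TZVP and 14.5 kcal/mol at ωB97M-V/def2-TZVP. Compare each with the method behind the geometries. From B3LYP-D3(BJ)/def2-SVP to B3LYP-D3(BJ)/6-31G(d)//B3LYP-D3(BJ)/def2-SVP the barrier, counted from the separated molecules, falls by 1.4 kcal/mol; both barriers are in electronic energy in the gas phase. Next, from B3LYP-D3(BJ)/def2-SVP to M06-2X/6-31G(d)//B3LYP-D3(BJ)/def2-SVP the barrier, counted from the separated molecules, rises by 1.6 kcal/mol; both barriers are in electronic energy in the gas phase. Then, from B3LYP-D3(BJ)/def2-SVP to ωB97X-D/def2-TZVP//B3LYP-D3(BJ)/def2-SVP the barrier, counted from the separated molecules, rises by 5.3 kcal/mol; both barriers are in electronic energy in the gas phase.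

What happens with a solvent around the molecules? At B3LYP-D3(BJ)/def2-SVP, in electronic energy, a conductor-like polarizable continuum model of acetonitrile in place of the gas phase raises the barrier, counted from the separated molecules, by 1.4 kcal/mol. With the second model, at B3LYP-D3(BJ)/def2-SVP, in electronic energy, the SMD (solvation model based on density) continuum model of acetonitrile in place of the gas phase moves the barrier, counted from the separated molecules, by 0.6 kcal/mol: the two values count as about the same. For the other solvent, at B3LYP-D3(BJ)/def2-SVP, in electronic energy, a conductor-like polarizable continuum model of toluene in place of the gas phase moves the barrier, counted from the separated molecules, by 0.8 kcal/mol: the two values count as about the same. Its second model completes the set: at B3LYP-D3(BJ)/def2-SVP, in electronic energy, the SMD (solvation model based on density) continuum model of toluene in place of the gas phase moves the barrier, counted from the separated molecules, by 0.3 kcal/mol: the two values count as about the same.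

Where does the step lead? The path ends with a reaction energy that comes to -56.6 kcal/mol in electronic energy between the minima at the two ends of the path at ωB97M-V/def2-TZVP//B3LYP-D3(BJ)/def2-SVP in the gas phase. The same path has a reaction energy that comes to -52.8 kcal/mol in electronic energy between the minima at the two ends of the path at B3LYP-D3(BJ)/def2-SVP in the gas phase. The two sides show a reaction energy that comes to -59.7 kcal/mol in electronic energy between the separate, relaxed molecules of the two sides at ωB97M-V/def2-TZVP//B3LYP-D3(BJ)/def2-SVP in the gas phase. The blind forecast of -36.0 kcal/mol for the reaction energy in electronic energy between the separate, relaxed molecules of the two sides at ωB97M-V/def2-TZVP//B3LYP-D3(BJ)/def2-SVP in the gas phase proved 23.7 kcal/mol too high.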